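`FC(F)[N+:2](=[CH2:6])[CH-:10][C:7]1=[C:8]([CH3:4])CCCC1`

The bonds you have to watch are H4-C4 and H4-C6, in this step: `FC(F)[N+:2](=[CH2:6])[CH-:10][C:7]1=[C:8]([CH3:4])CCCC1>>FC(F)[N:2]([CH3:6])/[CH:10]=[C:7]1/CCCC[C:8]1=[CH2:4]`. H4-C4 breaks and H4-C6 forms. As drawn, from left to right, this step is a [1,6] shift of hydrogen from a methyl group, cis to the dipole on the far carbon of the vinyl group, to the methylene end of a vinyl azomethine ylide, giving an N-methyl-1-aminodiene.

Read the reactant atom by atom with me. N2 carries the positive formal charge, a difluoromethyl group and a double bond to C6. N2 is also bonded to C10, and C10 carries the negative formal charge and a single hydrogen. From C10 you step to C7. The molecule contains one six-membered ring of carbon atoms. C7 and C8 both belong to it, joined by a double bond. C8 bears a methyl group, C4, and H4 is one of the hydrogens of that methyl group. Trace the chain from C4 to C6: it runs through C8, C7, C10 and N2.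

Now read the product the same way. C6 has become a methyl group on N2, and N2 has lost its formal charge. C10 carries no charge either. C4 is a carbon with three hydrogens in the reactant and two in the product, and C6 has two in the reactant and three in the product. In the same step, as drawn, N2-C6 drops to a single bond, C8-C7 drops to a single bond, C7-C10 rises to a double bond and C4-C8 rises to a double bond. C4 is now a methylene group on the ring at C8.

Let us walk the path from the reactant end. The level is B3LYP-D3(BJ)/def2-SVP in the gas phase, the energies are given in electronic energy and a barrier is counted from the minimum at the reactant end of the path, unless something else is named. Bond orders are Wiberg bond orders in the IAO basis.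

Keep your eye on H4, C4 and C6: the point at 24% of the stretch of the path in which the bonds change has an electronic energy at B3LYP-D3(BJ)/def2-SVP in the gas phase of 1.2 kcal/mol above the minimum at the reactant end of the path, with 1.78 Å for H4-C6 (bond order 0.16), 1.16 Å for H4-C4 (0.77). Where does the transition state lie? The transition state is reached at 37% of the stretch of the path in which the bonds change. How high does it stand? The calculation gives a barrier of 1.6 kcal/mol in electronic energy above the minimum at the reactant end of the path at B3LYP-D3(BJ)/def2-SVP in the gas phase. Beside it stands a barrier of 4.4 kcal/mol in electronic energy above the minimum at the reactant end of the path at ωB97M-V/def2-TZVP//B3LYP-D3(BJ)/def2-SVP in the gas phase. Is this transition state early or late? Early or late is judged here by the bond orders: on average the two forming and breaking bonds have come 24% of their way at the transition state (early under 40%, late over 60%), which makes it early; the place on the way, in per cent of the stretch, is a second measure. Along the path the bonds change in one stage.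

Go on to H4-C6 and H4-C4 once more: the point at 98% of the stretch of the path in which the bonds change has an electronic energy at B3LYP-D3(BJ)/def2-SVP in the gas phase of 22.5 kcal/mol below the minimum at the reactant end of the path, with 1.10 Å for H4-C6 (bond order 0.89), 1.95 Å for H4-C4 (0.05). The path goes on beyond the point at 98% of that stretch: the energy there is still 8.9 kcal/mol above the minimum at the product end of the path. The step has a reaction energy that comes to -31.4 kcal/mol in electronic energy between the minima at the two ends of the path at B3LYP-D3(BJ)/def2-SVP in the gas phase.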